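Bonds to make and break in `COC(=O)[C:7](/[CH:8]=[N:2]/C(OC)OC)=[N+:9]=[N-:4]>>COC(=O)[c:7]1[cH:8][n:2](C(OC)OC)[n:4][n:9]1`: one to make, N2-N4, and none to break. The step drawn here, read from left to right, is a ring closure of an alpha-diazoimine to a 1,2,3-triazole. The reactant is an open chain, and I'll start at C7, which carries the methyl ester group and the diazo group. In that diazo group N9 is the inner nitrogen, with the formal positive charge, and N4 is the terminal nitrogen, with the formal negative charge. C7 is also bonded to C8, a carbon with one hydrogen, and C8 is double-bonded to the imine nitrogen N2. On its other side N2 carries the dimethoxymethyl group, a carbon with one hydrogen and two methoxy groups. The reacting ends are N2 and N4, with C8, C7 and N9 lying between them along the chain. The new N2-N4 bond closes a five-membered ring of C7, C8, N2, N4 and N9. In a Kekulé drawing of that ring, N2-C8 and C7-N9 drop to single bonds and C8-C7 rises to a double bond. N2 now bears three single bonds, one of them to N4, and the formal charges of the diazo group are gone. Barriers from the reactant at its lowest located minimum, in electronic energy, in the gas phase, on geometries optimised at B3LYP-D3(BJ)/def2-SVP. This step's barrier is 7.9 kcal/mol at B3LYP-D3(BJ)/def2-SVP and 9.8 kcal/mol at ωB97M-V/def2-TZVP: it moves by +1.9 kcal/mol. The 80 steps of its class computed alike show +2.0 kcal/mol in the median for that change, eight of ten between +0.4 kcal/mol and +2.6 kcal/mol: this step lies inside that span. Take the barrier at B3LYP-D3(BJ)/def2-SVP of a next step computed alike and add the median of its class; the barrier at ωB97M-V/def2-TZVP should lie within 1.6 kcal/mol of that: the sum lay that near in eight of ten or more of the steps counted. This step's own barriers, 7.9 kcal/mol at B3LYP-D3(BJ)/def2-SVP and 9.8 kcal/mol at ωB97M-V/def2-TZVP, differ by 1.9 kcal/mol; the class's median added gives a sum of 9.9 kcal/mol, 0.1 kcal/mol away: within the allowance. This step is itself among the 80 steps counted.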